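Which bonds change in the step `C[Si](C)(C)C[CH2:9][CH2:3][Se@:5](C)=[O:8]>>C[Se:5][OH:8].C[Si](C)(C)C[CH:9]=[CH2:3]`, what do two kinds of calculation give for its barrier, and what does its class say for a next step?

C3 carries Se5 and two hydrogens, and its one carbon neighbour is C9. C9 carries H9, a second hydrogen and a trimethylsilylmethyl group. Se5 carries a methyl group, C3 and O8, with a double bond drawn to O8 and a stereo mark at selenium. The reactant `C[Se@](=O)CCC[Si](C)(C)C` is therefore a selenoxide, with a chain of three carbons between selenium and silicon.

The step drawn here, read from left to right, is a selenoxide syn elimination.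

One molecule goes in and two come out. In the reactant, O8 is bonded to Se5 alone, and H9 stands on C9, the carbon next to the one that holds selenium. The atoms that react are thus H9, C9, C3, Se5 and O8. H9-C9 breaks and H9-O8 forms, which hands H9 from carbon to oxygen. C3-Se5 breaks, which takes selenium off the carbon chain. C9-C3 rises to a double bond, and Se5-O8 drops to a single bond. The methyl group on Se5 and the trimethylsilylmethyl group on C9 stay as drawn, and neither holds a bond that changes.

The selenium product is `C[Se:5][OH:8]`, a selenenic acid, in which O8 now bears the former H9. The carbon product is `[CH2:3]=[CH:9]C[Si](C)(C)C`, allyltrimethylsilane, in which C3 is now a terminal methylene and C9 bears one hydrogen and the trimethylsilylmethyl group's silicon through its methylene.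

The geometries come from B3LYP-D3(BJ)/def2-SVP; the barriers, electronic energies in the gas phase, count from the reactant at its lowest located minimum. Between B3LYP/def2-SVP and B3LYP-D3(BJ)/def2-SVP this step's barrier moves by +0.1 kcal/mol: from 18.6 kcal/mol to 18.7 kcal/mol. Among the 57 steps of its class computed alike the median move is +0.7 kcal/mol; between +0.1 kcal/mol and +1.3 kcal/mol lie eight of ten: this step lies at the lower edge of that span. The barrier at B3LYP/def2-SVP with the class's median added came within 0.6 kcal/mol of the barrier at B3LYP-D3(BJ)/def2-SVP in eight of ten or more of these steps: allow for as much on a next step of the class. On this step itself 18.6 kcal/mol with the median added gives 19.3 kcal/mol, 0.6 kcal/mol from the 18.7 kcal/mol at B3LYP-D3(BJ)/def2-SVP: within that allowance; taken as it is, the barrier at B3LYP/def2-SVP misses that at B3LYP-D3(BJ)/def2-SVP by 0.1 kcal/mol; this step is itself among the 57 steps counted. This step's barrier is better taken from ωB97M-V/def2-TZVP, which on the same geometries gives 27.5 kcal/mol.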